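Bonds to make and break, by atom label, read straight off the drawing: `COc1cccc(/[C:5]([CH:3]=[CH2:2])=[CH:7]/[CH:9]=[C:8]=O)c1>>COc1cccc([C:5]2=[CH:3][CH2:2][C:8](=O)[CH:9]=[CH:7]2)c1`. As drawn, from left to right, this step is a six-electron ring closure of a dienylketene to a cyclohexa-2,4-dienone. One bond forms, C8-C2, and none breaks. C8-C9 drops to a single bond, C9-C7 rises to a double bond, C7-C5 drops to a single bond, C5-C3 rises to a double bond, and C3-C2 drops to a single bond. The reactant is an open chain of six carbons, with a ketene at one end and a vinyl group at the other. C8 is the ketene carbon, double-bonded to oxygen and to C9, and it carries no hydrogen. C2 is the terminal methylene of the vinyl group, with two hydrogens. C3, C7 and C9 carry one hydrogen each. C5 carries no hydrogen; its third substituent is an aryl ring with a methoxy group meta to the bond to C5. Across C7-C5 the drawing puts C9 on the same side as C3 and opposite the aryl ring. The product's six-membered ring holds those same six carbons. In that ring C8 is a ketone carbon, bonded to oxygen, C2 and C9, and C2 is a methylene between C3 and C8. C5, with the aryl ring on it, stands opposite C8. As its zero a barrier has the minimum at the reactant end of the path; barriers are told in electronic energy, at B3LYP-D3(BJ)/def2-SVP; every structure stays as optimised in the gas phase; a solvent model changes the energy alone. In the gas phase this step's barrier is 6.8 kcal/mol; in a conductor-like polarizable continuum model of toluene it is 6.6 kcal/mol; that makes a shift of -0.2 kcal/mol. In the class as counted, 67 steps, the shift of the barrier has -0.2 kcal/mol as its median and -0.3 kcal/mol to -0.1 kcal/mol as the span of eight in ten; this step belongs to those counted and lies within that span. Where a further step of this class comes in, the barrier in the gas phase less 0.2 kcal/mol serves as the estimate of the one in the conductor-like model of toluene; the margin that goes with the estimate is 0.1 kcal/mol, the farthest that the span runs from its median; what the margin covers is the shift's spread among the counted steps, not a model's error. Put to this step, the rule gives 6.8 kcal/mol less 0.2 kcal/mol, or 6.6 kcal/mol: to the tenth the barrier computed in the conductor-like model of toluene; without the 0.2 kcal/mol of the rule the gap is 0.2 kcal/mol.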